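Which groups sit on or next to the reacting atoms of `C/[N+:9]([CH2-:2])=[CH:6]\C#N.CC(=O)N[CH:4]=[CH2:1]>>CC(=O)N[C@@H:4]1[CH2:2][N:9](C)[C@@H:6](C#N)[CH2:1]1`? The ylide has N9 in the middle, formally positive and bearing a methyl group. One neighbour of N9 is C2, a methylene end with the formal negative charge. The other neighbour is C6, joined to N9 by the drawn double bond and bearing the cyano group and one hydrogen. In the alkene, C4 bears the nitrogen of the acetamide group and one hydrogen, and C1 is a methylene end.

Which atoms end up joined? The labels in the product put C6 on C1 and C2 on C4. The carbon with the cyano group is thus bonded to the methylene end of the alkene, and the methylene end of the ylide to the carbon with the acetamide group. C6-C1 and C2-C4 are the two bonds that form, both in the same step.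

What ring do they close? Walking round the product gives N9, C2, C4, C1, C6 and back to N9, a five-membered ring. C1 stands between the two substituted carbons, C4 and C6, and each of these carries one hydrogen, with its configuration as drawn.

What becomes of the double bonds? C1-C4 drops to a single bond. The product shows no double bond at N9 and no formal charge on N9 or C2: N9 is a neutral amine nitrogen, with single bonds to its methyl group, C2 and C6.

What shape does the passage between the two sides take? The transition state of this step has the exo shape.

No structure was relaxed in a solvent: each number there rests on single points at the gas-phase geometries and is set against the gas phase; energies are electronic, at B3LYP-D3(BJ)/def2-SVP, the barrier counted from the complex of the two partners; 0.5 kcal/mol or less counts as about the same. The calculation gives this step a barrier of 9.4 kcal/mol in the gas phase. In kcal/mol, acetonitrile moves the barrier down 0.5 in the conductor-like model and down 0.4 in SMD, toluene down 0.3 and down 0.4: none by more than 0.5, so all four count as about the same as in the gas phase. The charges are IAO charges. The labelled atoms are, as drawn, C1 and C4 of the alkene, C2 and C6 on either side of N9, and N9 itself; at them C6-C1 and C2-C4 form and C1-C4 drops to a single bond. At the transition state the labelled atoms bear 0.19 e less charge, signs aside, than at the reactant end of the path. In every 100 of the 7,221 steps computed alike whose labelled atoms bear over 0.10 e less charge, signs aside, at the transition state, acetonitrile in the conductor-like model lowers the barrier in 31, raises it in 32 and leaves it about the same in 37: this step belongs to the 37 with about the same barrier; in SMD acetonitrile leaves this step's barrier about the same.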